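In `C[c:5]1[n:7][n:8][cH:10][n:1][n:9]1.CO[C:3]#[CH:11]>>CO[C:3]1=[CH:11][C@:5]2(C)[N:7]=[N:8][C@H:10]1[N:1]=[N:9]2`, the ring carbon C5 carries a methyl group and the ring carbon C10 carries a hydrogen. C5 sits between N7 and N9, and C10 sits between N8 and N1. On the alkyne, C3 carries the methoxy group and C11 carries a hydrogen. C5-C11 and C10-C3 are the two new bonds. The methyl-bearing carbon bonds to the alkyne's hydrogen end, and the methoxy-bearing carbon bonds to the ring's hydrogen end. The step drawn here, read from left to right, is a Diels-Alder reaction of an azine with an alkyne.

The forecaster reasoned that the methoxy group would make C11 the more nucleophilic alkyne end. It expected C10 to be the more electrophilic ring carbon and the easier one to reach. The forecaster concluded that the pairing as drawn was the poorer polarity match. It expected a barrier somewhat above that of the better-matched orientation. The forecaster assumed that rings of this kind reacted quickly with such a partner. It expected the straight alkyne to pay some cost in bending. For the overall energy, the forecaster reasoned that two new sigma bonds were paid for with one alkyne pi bond and a weak ring stabilisation. It expected the bridged product with its two azo links to limit the gain. The reaction should still run clearly downhill.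

How high is the climb, then? For the figures from here on, unless something else is named, an energy here is an electronic energy at ωB97M-V/def2-TZVP on geometries from B3LYP-D3(BJ)/def2-SVP in the gas phase and a barrier is counted from the separated molecules. The calculation arrives at a barrier that comes to 16.7 kcal/mol above the separated molecules, in electronic energy at ωB97M-V/def2-TZVP//B3LYP-D3(BJ)/def2-SVP in the gas phase for this saddle point. The blind forecast of 20.0 kcal/mol for the barrier in electronic energy above the separated molecules at ωB97M-V/def2-TZVP//B3LYP-D3(BJ)/def2-SVP in the gas phase was 3.3 kcal/mol too high.

That count starts from the two molecules apart. The two partners also form a complex, and the zero can sit there. Taken from that complex, the same saddle point shows a barrier that comes to 22.0 kcal/mol above the complex of the two partners, in electronic energy at ωB97M-V/def2-TZVP//B3LYP-D3(BJ)/def2-SVP in the gas phase. The gap between the two zeros has a figure of its own at the level of the geometries. Counted from the complex of the two partners the barrier in electronic energy at B3LYP-D3(BJ)/def2-SVP in the gas phase is 7.6 kcal/mol higher than counted from the separated molecules. The depth of the complex is no sharp number here: in a double-zeta basis close partners borrow each other's basis functions, and that lowers both the complex and the transition state by a few kcal/mol against the separated molecules.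

Next comes the level of theory, with every geometry kept as it stands. Side by side, on the geometries optimised at B3LYP-D3(BJ)/def2-SVP, the saddle point's and those of the minima on both sides, the barrier in electronic energy above the separated molecules in the gas phase comes to 13.0 kcal/mol at B3LYP-D3(BJ)/def2-SVP, 15.8 kcal/mol at B3LYP-D3(BJ)/def2-TZVP, 10.3 kcal/mol at PBE0-D3(BJ)/def2-SVP, 12.4 kcal/mol at PBE0-D3(BJ)/def2-TZVP and 16.7 kcal/mol at ωB97M-V/def2-TZVP. Three shifts can be read against the level of the geometries, and each concerns this same climb. With B3LYP-D3(BJ)/def2-SVP as the reference, B3LYP-D3(BJ)/def2-TZVP//B3LYP-D3(BJ)/def2-SVP gives a barrier, counted from the separated molecules, that is 2.8 kcal/mol higher, in electronic energy in the gas phase. Next, with B3LYP-D3(BJ)/def2-SVP as the reference, PBE0-D3(BJ)/def2-SVP//B3LYP-D3(BJ)/def2-SVP gives a barrier, counted from the separated molecules, that is 2.7 kcal/mol lower, in electronic energy in the gas phase. Then, with B3LYP-D3(BJ)/def2-SVP as the reference, PBE0-D3(BJ)/def2-TZVP//B3LYP-D3(BJ)/def2-SVP moves the barrier, counted from the separated molecules, by no more than 0.6 kcal/mol, in electronic energy in the gas phase: the two values count as about the same.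

Now for where the step leads. The step has a reaction energy of -43.4 kcal/mol between the minima at the two ends of the path, in electronic energy at ωB97M-V/def2-TZVP//B3LYP-D3(BJ)/def2-SVP in the gas phase. The same path also shows a reaction energy of -40.4 kcal/mol between the minima at the two ends of the path, in electronic energy at B3LYP-D3(BJ)/def2-SVP in the gas phase. The two sides as separate molecules show a reaction energy of -48.7 kcal/mol between the separate, relaxed molecules of the two sides, in electronic energy at ωB97M-V/def2-TZVP//B3LYP-D3(BJ)/def2-SVP in the gas phase. The blind forecast of -28.0 kcal/mol for the reaction energy in electronic energy between the separate, relaxed molecules of the two sides at ωB97M-V/def2-TZVP//B3LYP-D3(BJ)/def2-SVP in the gas phase was 20.7 kcal/mol too high.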